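`COc1ccc2c(c1)[C:3](=[O:1])[C@H](c1ccccc1OC)CC2.[IrH+:4]<-1<-2<-3<-4<-5([N:2](S(=O)(=O)c6ccc(cc6)C)CC[NH2:7]5)<-[c]5([c]4(C)[c]1([c-]3([c]52C)C)C)C`

Start with what sits next to the metal: the hydride H4 on Ir4, and the amine N7, which is bonded to Ir4 and carries H7 and a second hydrogen. The sulfonamide nitrogen N2 is also bonded to Ir4, and it closes a chelate ring with N7. You asked what this arrangement does to the ketone, a methoxy tetralone with a methoxyphenyl group on the carbon beside C3. Here is the step: `COc1ccc2c(c1)[C:3](=[O:1])[C@H](c1ccccc1OC)CC2.[IrH+:4]<-1<-2<-3<-4<-5([N:2](S(=O)(=O)c6ccc(cc6)C)CC[NH2:7]5)<-[c]5([c]4(C)[c]1([c-]3([c]52C)C)C)C>>COc1ccc2c(c1)[C@H:3]([OH:1])[C@H](c1ccccc1OC)CC2.[Ir+:4]<-1<-2<-3<-45(<-[c]6([c]4([c]3(C)[c]2([c-]16C)C)C)C)[N:2](CC[NH:7]5)S(=O)(c1ccc(C)cc1)=O`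

The step is the reduction of a carbonyl group by an iridium hydride and the amine bound beside it. Arrows in the drawing mark atoms through which ligands lend electrons to the metal, and arrows from neighbouring carbons stand for one side-on hold. Both geometries and energies were obtained with OrbMol v2 (a neural network potential). In the starting complex Ir4 carries pentamethylcyclopentadienyl and a tosylated ethylenediamine, and the charges drawn on the metal and on its ring cancel, and the complex is neutral.

Now the atoms that travel: as the drawing has it, C3-H4 and O1-H7 form, and Ir4-H4 and N7-H7 break. The ketone ends as a secondary alcohol and the metal partner as an amido complex, with the other hydrogen still on N7.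

The drawing leaves some questions open. Do the partners drift apart? At the start and at the end the two molecules make up a single complex. On which side does the ketone meet the metal? The aromatic ring on C3 faces the ring ligand of Ir4, and the opposite arrangement was not computed. Does the hydride leave the metal ahead of the proton? The hydride still bridges metal and carbon at the saddle point, nearer to carbon, while the proton is on the move.

How far has each hydrogen travelled? Ir4-H4 passes from 1.59 Å at the outset to 1.88 Å at the top, and N7-H7 is 1.02 Å at the outset and 1.19 Å at the top. C3-H4 is 1.25 Å at the top and 1.10 Å at the finish, and O1-H7 is 0.97 Å at the finish. No length is given for O1-H7 in the transition state, where the method is less sure.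

What happens meanwhile to the carbonyl and the nitrogens on the metal? At the top O1-C3 stands at 1.33 Å; it is 1.22 Å at the outset and 1.41 Å at the finish, and at the top Ir4-N7 measures 2.09 Å; it is 2.16 Å at the outset and 1.95 Å at the finish. Ir4-N2 passes from 2.13 Å through 2.09 Å at the top to 2.05 Å, and the angle Ir4-H4-C3 measures 152° at the top.

OrbMol v2 aims to copy ωB97M-V/def2-TZVPD, and a small network taught at that level on like steps corrected its electronic energies. What does the whole step cost? Barriers are counted from the starting form, as gas-phase electronic energy. The path passes through a saddle point 23.7 kcal/mol above the start. The barrier counts from one conformer and arrangement of the partners, and a lower one is not ruled out. The end lies 11.3 kcal/mol above the start, leaving an activation barrier of 12.4 kcal/mol for the way back. Zero-point energy is missing from the electronic energies, and a hydrogen moves in this step.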